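Which groups sit on or next to the reacting atoms in `C/[N:8]=[CH:7]/[CH-:4][N+:5]#[C:1]c1ccc([N+](=O)[O-])cc1>>C[n:8]1[cH:7][cH:4][n:5][c:1]1-c1ccc([N+](=O)[O-])cc1`?

As drawn, from left to right, this step is a ring closure of a C-imidoyl nitrile ylide to an imidazole.

One molecule is drawn on each side, and the two are isomers. The reactant is an open chain whose five reacting atoms run C1, N5, C4, C7, N8. At one end stands C1, which bears an aryl ring with a nitro group para to the point of attachment. At the other end stands N8, which bears a methyl group.

What lies between these two ends? C1 is triply bonded to N5, and N5 carries a formal positive charge. N5 is singly bonded to C4, a carbon with one hydrogen and a formal negative charge. C4 is singly bonded to C7, which also bears one hydrogen and is doubly bonded to N8. The two formal charges stand on neighbouring atoms and balance, leaving the chain neutral overall.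

Which bond is new? C1-N8 forms, joining the two ends of the chain.

What happens to the bonds along the chain? C7-N8 drops to a single bond. C4-C7 rises to a double bond. C1-N5, drawn triple in the reactant, is drawn double in the product.

What is new in the product? It holds a five-membered ring. N8 now bears its methyl group and two ring bonds, C1 bears its aryl ring and two ring bonds, and N5 and C4 carry no formal charge.

Both barriers start from the reactant at its lowest located minimum; B3LYP-D3(BJ)/def2-SVP is the level of geometries, harmonic frequencies and energies alike; the gas is ideal, 1 atm, 298.15 K; in this class one molecule passes through the saddle point. To reach a free energy of activation the electronic barrier is corrected for zero-point energy, for thermal enthalpy and, through minus the temperature times its change, for entropy. This step's barrier goes from 1.2 kcal/mol in electronic energy to 2.3 kcal/mol in free energy: by +1.1 kcal/mol. A lone molecule gives up neither its translation nor much of its rotation on the way up, so the entropy term stays small: +1.8 kcal/mol. With 77 of the class's steps counted the median correction is +0.6 kcal/mol; four in five range from +0.1 kcal/mol to +1.2 kcal/mol; the step told here lies inside that range. Once 0.6 kcal/mol was added, the electronic barrier came within the margin, 0.6 kcal/mol, of the barrier in free energy in at least four of five counted steps; estimate a further step likewise. 1.2 kcal/mol plus 0.6 kcal/mol makes 1.8 kcal/mol; computed: 2.3 kcal/mol; the gap, 0.5 kcal/mol, lies inside the margin.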